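Which bonds have to be made and broken in `CO[C@@H]1[C@H](C=O)[C@H:2]2[CH:7]=[CH:6][C@@H:5]1[C:9](=O)[O:3]2>>O=[C:9]=[O:3].CO[C@@H]1[C@H](C=O)[CH:2]=[CH:7][CH:6]=[CH:5]1`, read from left to right?

The step drawn here, read from left to right, is a retro-Diels-Alder loss of carbon dioxide from the bicyclic adduct of a 2-pyrone and an alkene.

C5-C9 and C2-O3 break, and the step makes no bond between atoms that stand apart in the reactant. The reactant is a bicycle: a six-membered carbocycle with C2 and C5 as bridgeheads, spanned by a two-atom bridge made of O3 and the carbonyl carbon C9. C2 carries one hydrogen and O3, and C5 carries one hydrogen and C9. Between the bridgeheads on one side stand the alkene carbons C6 and C7, each with one hydrogen. On the other side, C2 is bonded to the ring carbon with the formyl group and C5 to the ring carbon with the methoxy group. C9, O3 and the carbonyl oxygen make up the carbon dioxide, in which O3-C9 rises to a double bond. In the carbocycle, C7-C2 rises to a double bond, C5-C6 rises to a double bond and C6-C7 drops to a single bond. The second product is a cyclohexadiene with C2, C7, C6 and C5 as its four diene carbons.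

The zero of every barrier is the reactant at its lowest located minimum; all barriers rest on electronic energies from B3LYP-D3(BJ)/def2-SVP; nothing was optimised in a solvent model: the gas-phase geometries are kept, and the energy in such a model is computed on them as they are. This step's barrier stands at 32.2 kcal/mol in the gas phase and at 31.8 kcal/mol in a conductor-like polarizable continuum model of toluene; the shift with the change of medium is -0.4 kcal/mol. Across the 400 steps counted in this class, a median shift of -0.9 kcal/mol is found, and a span of -1.2 kcal/mol to -0.3 kcal/mol for eight of ten; this step is one of the counted; it lies within that span. When a further step of the class is taken up, take 0.9 kcal/mol off its barrier in the gas phase to estimate the one in the conductor-like model of toluene, the margin being 0.6 kcal/mol (so far does the span reach from its median); such a margin leaves the continuum model's own error aside; more than half of the median shift is margin here (0.6 kcal/mol of 0.9 kcal/mol): the direction carries to a further step, the size much less so. With this step's own numbers the rule reads 32.2 kcal/mol less 0.9 kcal/mol, or 31.3 kcal/mol, while the conductor-like model of toluene gives 31.8 kcal/mol, so that 0.5 kcal/mol lies between the two, inside the margin; had nothing been taken off, only 0.4 kcal/mol would lie between the two: this step is served better without the rule.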